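The ring in which the bonds change is the six-membered ring of the sultine in `O=[S@@:6]1[CH2:2][CH:5]=[CH:4][C@H:9](c2ncco2)[O:7]1>>O=[S:6]=[O:7].c1coc(/[CH:9]=[CH:4]/[CH:5]=[CH2:2])n1`. The step drawn here, read from left to right, is a retro-hetero-Diels-Alder loss of sulfur dioxide from a sultine to a diene. The ring runs from S6 through the methylene carbon C2, the alkene carbons C5 and C4 and the methine carbon C9 to the ring oxygen O7, which is bonded to S6. S6 is a stereocentre and bears a second oxygen outside the ring by a double bond. C9, also a stereocentre, bears one hydrogen and an oxazole ring, attached through the oxazole carbon that lies between its nitrogen and its oxygen. Two bonds break: C2-S6 and C9-O7. The C5-C4 double bond drops to a single bond, while C2-C5, C4-C9 and O7-S6 each rise to a double bond. One product is sulfur dioxide, with O7 now doubly bonded to S6. The other is an open-chain diene with a terminal methylene at C2 and the oxazole on C9, its new C4-C9 double bond drawn trans. Measured from the reactant at its lowest located minimum, the two barriers share one level, B3LYP-D3(BJ)/def2-SVP in the gas phase, which also gave geometries and harmonic frequencies; in this class one molecule passes through the saddle point. The zero-point energy is the vibrational energy left at absolute zero; the saddle point's share less the starting point's is added to the electronic barrier. With zero-point energy the barrier of this step reads 13.2 kcal/mol, in electronic energy 14.5 kcal/mol: they differ by the correction, -1.3 kcal/mol. Four in five of 324 counted steps of the class show a correction from -1.9 kcal/mol to -1.5 kcal/mol, median -1.7 kcal/mol; this step's correction lies over that range. Taking 1.7 kcal/mol off the electronic barrier of each of these steps gave the one with zero-point energy to within 0.2 kcal/mol in at least four cases in five: the margin to keep. What the median correction gives here, 12.8 kcal/mol, misses the computed 13.2 kcal/mol by 0.4 kcal/mol: outside the margin.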